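A chain with two double bonds and a saturated link between them: the forecaster thought at once of a shift in which the ends of the chain join. I follow that thought on the drawing, `C/[CH:4]=[CH:2]/[CH2:1][CH2:6]/[CH:8]=[CH:7]/C(F)(F)F`. C1 and C6 are the two methylene carbons in the middle. C4 carries a methyl group. C7 carries the trifluoromethyl group. In the product, `C[C@@H:4]([CH:2]=[CH2:1])[C@H:7](C(F)(F)F)[CH:8]=[CH2:6]`, C4 and C7 are bonded, and C1 and C6 are terminal methylene ends. So C4-C7 forms and C1-C6 breaks. C2-C1 rises to a double bond, and so does C6-C8. C4-C2 drops to a single bond, and so does C8-C7. Six carbons take part, and the arrangement asked about is the boat.

Now the forecaster's line of thought. The forecaster reasoned that a boat would cost more than a chair, since the two allylic parts should lie eclipsed over each other. It reasoned that the middle carbons C2 and C8 would push against each other. It also expected a cost for folding the extended chain into the compact array. From these three costs the forecaster inferred its figure for the barrier.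

On the lengths, the forecaster argued that groups at the ends of the chain should support radical character in each allylic part. Both partial bonds were therefore expected to be stretched. The forecaster thought that the bond to the carbon with the trifluoromethyl group should be the longer partial bond. It therefore expected C4-C7 to be longer than C1-C6 at the saddle point.

On the position, the forecaster judged that making and breaking would be about balanced. It assumed that the two sides would lie close in energy. From that the forecaster concluded that the saddle point should sit in the middle of the path.

I take the geometry up now. The new bond is my starting point. The optimised saddle point has a C4-C7 distance of 2.31 Å at the transition state. The forecast of 2.20 Å for C4-C7 is 0.11 Å shorter than the calculated value and counts as a hit. Next the bond that is given up. It starts from a C1-C6 distance of 1.55 Å at the reactant end of the path. The same saddle point shows a C1-C6 distance of 2.32 Å at the transition state. For this length, the forecast of 2.05 Å for C1-C6 is 0.27 Å shorter than the calculated value.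

How far have the two bonds come? I need a convention: the charges are IAO charges and the bond orders are of Wiberg's kind, in the IAO basis, at B3LYP-D3(BJ)/def2-SVP. In these terms, C4-C7 stands at 38% of its change in bond order at the transition state. Beside it, C1-C6 stands at 67% of its change in bond order. By this measure breaking runs ahead of making, whereas the forecaster had expected the two to be about balanced. I note also that the two forming and breaking bonds have made 53% of their change in bond order on average. As to where the saddle point lies, the blind forecast that the transition state would be central holds: this is a central transition state.

That leaves the height. One convention again: unless something else is named, an energy here is an electronic energy at ωB97M-V/def2-TZVP on geometries from B3LYP-D3(BJ)/def2-SVP in the gas phase, and a barrier is counted from the reactant at its lowest located minimum. The product side comes with a reaction energy in electronic energy between the separate, relaxed molecules of the two sides at ωB97M-V/def2-TZVP//B3LYP-D3(BJ)/def2-SVP in the gas phase that comes to 2.4 kcal/mol. For the climb itself the calculation finds a barrier in electronic energy above the reactant at its lowest located minimum at ωB97M-V/def2-TZVP//B3LYP-D3(BJ)/def2-SVP in the gas phase that comes to 48.6 kcal/mol. Set against that number, the blind forecast of 41.0 kcal/mol for the barrier in electronic energy above the reactant at its lowest located minimum at ωB97M-V/def2-TZVP//B3LYP-D3(BJ)/def2-SVP in the gas phase lies 7.6 kcal/mol under the calculated value.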